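Which frontier orbitals face each other in this step, and what separates them? Any answer needs the drawn reaction in view: `c1ccc(-[c:5]2[cH:3][cH:2]o[cH:6]2)cc1.FC[CH:9]=[O:8]>>FC[C@@H:9]1[C@@H:6]2O[C@@H:2]([CH:3]=[C:5]2c2ccccc2)[O:8]1`. The step drawn here, read from left to right, is a hetero-Diels-Alder reaction of a diene with a heterodienophile. Partner A is `c1ccc(-[c:5]2[cH:3][cH:2]o[cH:6]2)cc1`, which bears C2, C3, C5 and C6, and partner B is `[O:8]=[CH:9]CF`, which bears O8 and C9. Here the level is ωB97M-V/def2-TZVP//B3LYP-D3(BJ)/def2-SVP in the gas phase, energies are told in electronic energy and a barrier is measured from the separated molecules, save where something else is named. Partner A brings the HOMO of partner A at -6.0 eV at B3LYP-D3(BJ)/def2-SVP and the LUMO of partner A at -0.8 eV at B3LYP-D3(BJ)/def2-SVP. Partner B brings the HOMO of partner B at -7.5 eV at B3LYP-D3(BJ)/def2-SVP and the LUMO of partner B at -1.3 eV at B3LYP-D3(BJ)/def2-SVP. Which of the two pairings of filled and empty orbital has the narrower gap? In the calculation, the gap from the HOMO of partner B to the LUMO of partner A at B3LYP-D3(BJ)/def2-SVP, 6.7 eV, is larger than the gap from the HOMO of partner A to the LUMO of partner B at B3LYP-D3(BJ)/def2-SVP, 4.7 eV.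

Orbital energies say nothing yet about the bonds, so the drawing comes next. What has to change? Two bonds form, C6-C9 and C2-O8. C6 and C2 are the two ring carbons bonded to the ring oxygen. The phenyl group stands on C5, next to C6, and the fluoromethyl group stands on C9. In the drawn product, C9-O8 drops to a single bond. C6-C5 and C3-C2 each drop to a single bond as well, and C5-C3 rises to a double bond. Do the two new bonds come equally far at the saddle point, and where between the two ends does that point lie?

The transition state is exo, and its reacting atoms form a ring of six atoms. How long are the new bonds there? The optimised structure has lengths of 1.81 Å for C6-C9 and 2.07 Å for C2-O8 at the transition state. The path ends with C6-C9 measuring 1.56 Å at the product end of the path and C2-O8 measuring 1.45 Å. Lengths alone leave the progress of each bond open, and that needs a second measure. Bond orders are Wiberg bond orders in the IAO basis and charges are IAO charges, at B3LYP-D3(BJ)/def2-SVP. C6-C9 stands at 66% of its change in bond order at the transition state, and C2-O8 stands at 38% of its change in bond order. At the transition state, C2-O8 is less advanced than C6-C9. What of the position of the whole structure? The two forming bonds have made 52% of their change in bond order on average at the transition state, and the transition state is central. Along the path the bonds change in one stage.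

Which partner gives electrons at this point? Partner A has given up 0.33 e of charge at the transition state, and partner B has taken up 0.33 e of charge at the transition state. What does it cost to bend each partner into shape? Here the electronic distortion energy of partner B at B3LYP-D3(BJ)/def2-SVP in the gas phase, 21.3 kcal/mol, is smaller than that of partner A, 27.6 kcal/mol. Against that cost stands an electronic interaction energy of -33.7 kcal/mol between the two distorted partners at the transition state at B3LYP-D3(BJ)/def2-SVP in the gas phase.

How high is the climb, then? The calculation arrives at a barrier that comes to 18.1 kcal/mol above the separated molecules, in electronic energy at ωB97M-V/def2-TZVP//B3LYP-D3(BJ)/def2-SVP in the gas phase. And where does the step end? It closes with a -4.2 kcal/mol reaction energy between the separate, relaxed molecules of the two sides, in electronic energy at ωB97M-V/def2-TZVP//B3LYP-D3(BJ)/def2-SVP in the gas phase.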